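Put a methyl group on one end of a diene and a chlorine on the other, then hand it an alkene with an ester on one carbon: which end of the diene bonds to the ester carbon?

The diene is `C/[CH:6]=[CH:8]/[CH:3]=[CH:2]/Cl`. C6 carries the methyl group, C2 carries the chlorine, and C8 and C3 lie between them. The alkene is `COC(=O)[CH:1]=[CH2:5]`, with the ester group on C1 and C5 as its methylene end.

Two pairings are open. In one, C6-C1 and C2-C5 form, and the methyl and ester groups end up on neighbouring ring carbons. In the other, C6-C5 and C2-C1 form, and the chlorine and the ester group end up on neighbouring ring carbons. Whichever pairing it is, a six-membered ring closes, C8-C3 rises to a double bond, and C6-C8, C3-C2 and C1-C5 each drop to a single bond.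

Each pairing goes by two names, endo and exo, and that makes four paths. Path 4 is exo, with methyl beside ester, and ends at `COC(=O)[C@H]1C[C@H](Cl)C=C[C@@H]1C`. Path 1 is endo, with chlorine beside ester, and ends at `COC(=O)[C@H]1C[C@@H](C)C=C[C@H]1Cl`. Path 2 is exo, with chlorine beside ester, and ends at `COC(=O)[C@@H]1C[C@@H](C)C=C[C@H]1Cl`. Path 3 is endo, with methyl beside ester, and ends at `COC(=O)[C@H]1C[C@@H](Cl)C=C[C@H]1C`. In all four, the reacting atoms form a ring of six atoms at the transition state, with the ester's carbonyl group s-cis to the C1-C5 double bond.

How far has each new bond come at each transition state? What barrier does each path have? Do the pairings or the endo and exo names separate the paths?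

As the yardstick for how far a bond has come, the bond orders are of Wiberg's kind, in the IAO basis, at B3LYP-D3(BJ)/def2-SVP.

Start with path 4, where C6 has to reach the ester carbon and C2 the methylene end. C6-C1 at the transition state of path 4, 2.44 Å, is longer than C2-C5, 2.07 Å. Counted by bond order, C6-C1 has made 28% of its change in bond order at the transition state of path 4, and C2-C5 has made 45% of its change in bond order.

Path 1 swaps the pairing: C6 goes to the methylene end C5 and C2 to the ester carbon C1. C6-C5 at the transition state of path 1, 2.08 Å, is shorter than C2-C1, 2.42 Å. Here C6-C5 has made 45% of its change in bond order at the transition state of path 1, and C2-C1 has made 28% of its change in bond order.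

Path 2 makes the same two bonds under the exo name. The optimised structure has 2.09 Å for C6-C5 and 2.41 Å for C2-C1 at the transition state of path 2. There, C6-C5 has made 44% of its change in bond order, and C2-C1 has made 28% of its change in bond order.

Path 3 returns to the pairing of path 4, under the endo name. Its saddle point shows 2.41 Å for C6-C1 and 2.09 Å for C2-C5 at the transition state of path 3. On this path, C6-C1 has made 28% of its change in bond order, and C2-C5 has made 44% of its change in bond order.

Now the height of each transition state. Unless something else is named, an energy here is an electronic energy at ωB97M-V/def2-TZVP on geometries from B3LYP-D3(BJ)/def2-SVP in the gas phase, and a barrier is counted from the separated molecules. In rising order of the barrier in electronic energy above the separated molecules at ωB97M-V/def2-TZVP//B3LYP-D3(BJ)/def2-SVP in the gas phase: path 3, 16.5 kcal/mol, and path 4, 16.5 kcal/mol, and path 1, 17.1 kcal/mol, and path 2, 17.1 kcal/mol, about the same.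

Look at path 3 and path 4 side by side: the barrier in electronic energy above the separated molecules at ωB97M-V/def2-TZVP//B3LYP-D3(BJ)/def2-SVP in the gas phase of path 3 and that of path 4 lie 0.0 kcal/mol apart, which counts as about the same. Path 3 and path 4 lie too close to name a winner. Setting path 2 beside path 3, the barrier in electronic energy above the separated molecules at ωB97M-V/def2-TZVP//B3LYP-D3(BJ)/def2-SVP in the gas phase of path 3 and that of path 2 lie 0.6 kcal/mol apart, which counts as about the same. Setting path 1 beside path 3, the barrier in electronic energy above the separated molecules at ωB97M-V/def2-TZVP//B3LYP-D3(BJ)/def2-SVP in the gas phase of path 1 and that of path 3 lie 0.6 kcal/mol apart, which counts as about the same. Across the four paths the calculation gives a range of 0.6 kcal/mol between the lowest and the highest value of the barrier in electronic energy above the separated molecules at ωB97M-V/def2-TZVP//B3LYP-D3(BJ)/def2-SVP in the gas phase in the series.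

Which of the two new bonds has come further on path 4? At the transition state of path 4, C6-C1 is less advanced than C2-C5. Where along the way do the transition states stand? The transition state is early in all four paths.

What is left once the ring has closed? Path 4 comes to a reaction energy on path 4 of -47.1 kcal/mol in electronic energy between the separate, relaxed molecules of the two sides at ωB97M-V/def2-TZVP//B3LYP-D3(BJ)/def2-SVP in the gas phase. Path 1 comes to a reaction energy on path 1 of -46.4 kcal/mol in electronic energy between the separate, relaxed molecules of the two sides at ωB97M-V/def2-TZVP//B3LYP-D3(BJ)/def2-SVP in the gas phase. Path 2 comes to a reaction energy on path 2 of -45.9 kcal/mol in electronic energy between the separate, relaxed molecules of the two sides at ωB97M-V/def2-TZVP//B3LYP-D3(BJ)/def2-SVP in the gas phase. Path 3 comes to a reaction energy on path 3 of -44.2 kcal/mol in electronic energy between the separate, relaxed molecules of the two sides at ωB97M-V/def2-TZVP//B3LYP-D3(BJ)/def2-SVP in the gas phase.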